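What do the structures themselves say, before any energy is quoted? `O=[C:1]1CC[CH:3]1[OH:4]` is a four-membered ring in which C1 is a ketone carbon and its neighbour C3 carries the hydroxyl group, O4 with H4. `N[N:8]=[CH2:7]` has a methylene end, C7, doubly bonded to N8, and N8 carries an amino group. The product `N[N:8]([C:1](=O)CC[CH:3]=[O:4])[CH3:7]` is an open chain. To get there, N8-C1 forms and C7-H4 forms, while O4-H4 breaks and C1-C3 breaks. C3-O4 rises to a double bond, leaving an aldehyde at one end of the chain. C7-N8 drops to a single bond, leaving a methyl group on an amide nitrogen. At the saddle point the reacting atoms form a ring of six atoms.

A sceptic wants to know where that saddle point comes from. Its geometry, and the minima on both sides, were optimised at B3LYP-D3(BJ)/def2-SVP in the gas phase; every other level named below is a single point on those structures. Before any energy, the convention: energies are given in electronic energy at B3LYP-D3(BJ)/def2-SVP in the gas phase, unless something else is named, and a barrier is counted from the separated molecules.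

How firmly does a barrier for this step depend on the level that is asked? What does leaving the geometry's own level do to it? Taking the other levels one after another, going from B3LYP-D3(BJ)/def2-SVP to M06-2X/def2-TZVP//B3LYP-D3(BJ)/def2-SVP, in electronic energy in the gas phase, raises the barrier, counted from the separated molecules, by 8.5 kcal/mol. Then comes the remaining level: going from B3LYP-D3(BJ)/def2-SVP to ωB97M-V/def2-TZVP//B3LYP-D3(BJ)/def2-SVP, in electronic energy in the gas phase, raises the barrier, counted from the separated molecules, by 11.8 kcal/mol.

And how high is the barrier itself at each of them? In the same order of levels, the barrier in electronic energy above the separated molecules in the gas phase, always with the saddle point and the minima on both sides as optimised at B3LYP-D3(BJ)/def2-SVP, comes to 27.5 kcal/mol at B3LYP-D3(BJ)/def2-SVP, 36.1 kcal/mol at M06-2X/def2-TZVP and 39.3 kcal/mol at ωB97M-V/def2-TZVP.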